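`C/[N:9]=[N:7]/[N:6]=[C:8](\C)O`

Four atoms, N9, N7, N6 and C8, make up the ring in which every bond change of this step takes place. In the reactant `C/[N:9]=[N:7]/[N:6]=[C:8](\C)O` they form an open chain. N9 carries a methyl group and is drawn with a double bond to N7. N7 is joined by a single bond to N6. N6 is drawn with a double bond to C8, and C8 carries a methyl group and a hydroxyl group. The two ends of the chain, N9 and C8, are unconnected. In the product `C[N:9]1[N:7]=[N:6][C:8]1(C)O` these ends are joined, so a four-membered ring has closed.

Reading the two drawings side by side gives the list of changes. C8-N9 forms. C8-N6 drops to a single bond. N7-N6 rises to a double bond. N7-N9 drops to a single bond. C8 ends with four single bonds, to N9, to N6, to its methyl group and to the hydroxyl oxygen, while N9 keeps its methyl group and is now bonded to both N7 and C8. At the saddle point the reacting atoms likewise form a ring of four atoms.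

Several things are left open by the drawings. How high is the barrier of the ring closure? Where on the path does the transition state lie? How long is the C8-N9 contact there, and how much bond order does it carry? Does the path pass through one stage or through several?

Two conventions are needed for what comes next. On bonding, by bond order is meant the Wiberg bond order in the IAO basis, by charge the IAO charge. On energies, barriers are counted from the minimum at the reactant end of the path; unless something else is named they are given in electronic energy, in the gas phase, at B3LYP-D3(BJ)/def2-SVP.

As to the course of the reaction, the path has a single stage. The quantity to watch along it is the distance between the chain ends, C8 and N9, with the bond order between them.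

The place to look at is the top of the energy profile, where the new contact closes the four-atom ring. In the calculation, at 56% of the stretch of the path in which the bonds change the electronic energy at B3LYP-D3(BJ)/def2-SVP in the gas phase is 28.0 kcal/mol above the minimum at the reactant end of the path, with C8-N9 at 1.96 Å (bond order 0.45). This point is the saddle point itself: the transition state lies at 56% of the stretch of the path in which the bonds change. On its character, judged by how far the bond changes have come, the transition state is central. As for the progress of the new bond, C8-N9 is half changed at 57% of the stretch of the path in which the bonds change.

The height of the step comes out as a 28.0 kcal/mol barrier in electronic energy above the minimum at the reactant end of the path at B3LYP-D3(BJ)/def2-SVP in the gas phase. A single-point energy on the same geometries yields a 27.8 kcal/mol barrier in electronic energy above the minimum at the reactant end of the path at ωB97M-V/def2-TZVP//B3LYP-D3(BJ)/def2-SVP in the gas phase.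

What remains is the product end of the path, where the ring atoms approach their final arrangement. The things to read there are again the C8-N9 distance, its bond order, and the energy relative to the open chain. Near the end of the stretch, at 97% of the stretch of the path in which the bonds change the electronic energy at B3LYP-D3(BJ)/def2-SVP in the gas phase is 17.8 kcal/mol above the minimum at the reactant end of the path, with C8-N9 at 1.56 Å (bond order 0.85).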